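`FC(F)(F)[C:5]([CH:6]=[C:2]=[O:7])=[O:4].CC(C)[CH:8]=[O:1]`

Let us begin with the one thing we change: the group on C8, the carbonyl carbon of the aldehyde partner. It is isopropyl in one reaction and hydrogen in the other. On the board we write the isopropyl member, `FC(F)(F)[C:5]([CH:6]=[C:2]=[O:7])=[O:4].CC(C)[CH:8]=[O:1]>>CC(C)[C@@H:8]1[O:4][C:5](C(F)(F)F)=[CH:6][C:2](=[O:7])[O:1]1`, and beside it the hydrogen member, `FC(F)(F)[C:5]([CH:6]=[C:2]=[O:7])=[O:4].[CH2:8]=[O:1]>>FC(F)(F)[C:5]1=[CH:6][C:2](=[O:7])[O:1][CH2:8][O:4]1`. The trifluoromethyl partner, `O=C=CC(=O)C(F)(F)F`, stays the same in both.

Reading across the arrow, we see that O4-C8 and C2-O1 form. C8-O1, O4-C5 and C6-C2 each drop to a single bond, and C5-C6 rises to a double bond. The product is a six-membered ring. The varied group sits directly on C8, an atom that gains a bond.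

That leaves us with several questions. What does the swap do to the barrier? Which new bond responds at the transition state? How evenly do the two bonds form, and where does the step end?

For the energies, what follows is electronic energy at ωB97M-V/def2-TZVP on geometries from B3LYP-D3(BJ)/def2-SVP in the gas phase wherever nothing else is named, with each barrier counted from the separated molecules. In the calculation, going from the hydrogen member to the isopropyl member lowers the barrier in electronic energy above the separated molecules at ωB97M-V/def2-TZVP//B3LYP-D3(BJ)/def2-SVP in the gas phase by 2.4 kcal/mol, from 2.3 kcal/mol to -0.1 kcal/mol. The geometry calculation has its own pair of barriers: the barrier in electronic energy above the separated molecules at B3LYP-D3(BJ)/def2-SVP in the gas phase for the isopropyl member, -5.7 kcal/mol, is lower than that for the hydrogen member, -3.1 kcal/mol.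

Now we turn to the transition states. The group stands on C8, and the bond to ask about now is O4-C8, the new bond at that carbon. How long is it in each member? O4-C8 at the transition state of the isopropyl member, 2.41 Å, is longer than that bond at the transition state of the hydrogen member, 2.25 Å. Inside each optimised structure, we set the two forming bonds side by side: O4-C8 at the transition state of the isopropyl member, 2.41 Å, is longer than C2-O1, 2.12 Å, and O4-C8 at the transition state of the hydrogen member, 2.25 Å, is longer than C2-O1, 2.13 Å.

For what comes next, bond orders are Wiberg bond orders in the IAO basis, at B3LYP-D3(BJ)/def2-SVP. O1 stands on C8 in both aldehyde partners, and the bond to look at now is C2-O1. The two members are about the same in the C2-O1 distance and the mean share of their change in bond order that the two forming bonds have made, all at the transition state.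

How evenly do the two bonds form? The synchronicity at the transition state of the hydrogen member, 0.85, is larger than that at the transition state of the isopropyl member, 0.54. Where on the path do the two saddle points stand? The transition state is early in both members.

Both paths end at the closed ring, and in the calculation the reaction energy in electronic energy between the separate, relaxed molecules of the two sides at ωB97M-V/def2-TZVP//B3LYP-D3(BJ)/def2-SVP in the gas phase for the hydrogen member, -34.1 kcal/mol, is lower than that for the isopropyl member, -32.7 kcal/mol.

Does the barrier go along with the O4-C8 distance at the transition state in this pair?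

In this pair the lower barrier in electronic energy above the separated molecules at ωB97M-V/def2-TZVP//B3LYP-D3(BJ)/def2-SVP in the gas phase goes with the longer O4-C8 distance at the transition state.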